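The forecaster saw the structures and the bonds that change, and it saw no number of the calculation. The step as drawn is `c12n(C(=C[C@H](N2[C:3](=[O:7])[O:4][C:2](C)(C)[CH3:1])c2ccccc2)C)c(C)nn1>>CC1n2c(N([C:3]([OH:7])=[O:4])[C@H](c3ccccc3)C=1)nnc2C.C[C:2](=[CH2:1])C`.

As drawn, the step is a loss of isobutene from a tert-butyl carbamate.

What do the drawn structures show? In the reactant, C3 carries O7 as its carbonyl oxygen and also O4. O4 is joined to C2, a tertiary carbon that bears three methyl groups, and C1 is one of them. Between the two sides O7-H1 forms, O4-C2 breaks and C1-H1 breaks. C3-O7 turns into a single bond, while C3-O4 and C2-C1 each rise to a double bond.

What barrier should such a step have? The forecaster pictured a transition state like a tight ion pair, with a cation-like tert-butyl fragment against a carbamate-like anion. It reasoned that the tertiary centre should stabilise the developing positive charge. The forecaster judged the triazole ring electron-poor and thought that sharing the nitrogen lone pair with that ring should make the carboxyl unit a better leaving group. It reasoned that a less basic O7 should partly offset that gain. The forecaster argued that the gas phase would offer no stabilisation for the charge separation, and that this should keep the barrier up.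

What should the transition state look like? The forecaster expected O4-C2 to be heavily stretched. It expected H1 to be in mid-transfer and leaning toward O7, because a strongly basic oxygen should engage a methyl hydrogen made acidic by the cationic centre.

How high does the barrier lie, then? For the energies, the zero is the minimum at the start of the path, in gas-phase electronic energy. Behind both energies and geometries stands OrbMol v2, a neural network potential. The potential imitates ωB97M-V/def2-TZVPD. A small network trained on similar steps at the potential's target DFT level corrected each electronic energy. The computation gives a 41.0 kcal/mol barrier. The blind guess of 40.0 kcal/mol for the barrier came out 1.0 kcal/mol too low. Between the two sides of the step stands a reaction energy that comes to 14.2 kcal/mol between the two end minima, where the products stay together as one complex. The path was traced from one initial conformer.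

What of the bond that breaks at O4? GFN2-xTB supplied the bond orders, of Wiberg's kind. The optimised structures have O4-C2 of length 1.47 Å at the path's reactant end and O4-C2 measuring 2.23 Å in the transition state. The guess of 2.40 Å for O4-C2 came out 0.17 Å too long. The saddle point carries an O4-C2 bond order of 0.16.

What happens around C3 and between the carbons of the alkene? Around C3 the saddle point has a C3-O7 bond order of 1.33 and a C3-O4 bond order of 1.50. For the two carbons that leave as the alkene, the computed structure shows a C2-C1 bond order of 1.39.

Where does H1 stand between C1 and O7? On the carbon side, the calculation finds C1-H1 at 1.09 Å at the start of the path and C1-H1 measuring 1.27 Å at the saddle point. That bond shows a C1-H1 bond order of 0.53. On the oxygen side, the saddle point has an O7-H1 bond order of 0.29. The computed geometries give O7-H1 measuring 0.98 Å at the end of the path and O7-H1 measuring 1.39 Å at the transition state. The forecast of 1.30 Å for O7-H1 lay 0.09 Å too short. The guess that H1 would lean toward O7 did not hold, as H1 is still closer to C1 at the saddle point. Zero-point energy is not part of the electronic energies, while a hydrogen moves in this step.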